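In `O=[N+]([O-])/[CH:4]=[CH:8]/[CH:3]=[CH2:5].Brc1ccc(C[CH:1]=[O:7])cc1>>O=[N+]([O-])[C@H:4]1[CH:8]=[CH:3][CH2:5][O:7][C@H:1]1Cc1ccc(Br)cc1`, two bonds have to be made: C4-C1 forms between the carbon bearing the nitro group and the carbonyl carbon, and C5-O7 forms between the methylene end and the carbonyl oxygen. What has to give way for them? No bond is lost outright. C1-O7 drops to a single bond, C4-C8 drops to a single bond, and C3-C5 drops to a single bond, while C8-C3 rises to a double bond. The atoms C4, C8, C3, C5, O7 and C1 then stand in the six-membered ring of the drawn product, with the nitro group on C4 and the bromobenzyl group on C1. As drawn, from left to right, this step is a hetero-Diels-Alder reaction of a diene with a heterodienophile.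

What has to be known before any barrier means anything? The level that found the structures. The saddle point and the minima on both sides were optimised at B3LYP-D3(BJ)/def2-SVP in gas phase; at the saddle point the reacting atoms form a ring of six atoms, and the shape is endo. Every other level here is a single point on those structures. Two questions stay open. How high is the barrier at each level? And how far does each number stand from the one at the level of the optimisation? Unless the sentence names something else, read every energy as electronic energy at B3LYP-D3(BJ)/def2-SVP in the gas phase and every barrier as measured from the separated molecules.

Take the barrier at the start: the calculation gives a barrier of 13.4 kcal/mol at B3LYP-D3(BJ)/def2-SVP in the gas phase, in electronic energy, above the separated molecules. A sceptic asks next what the same structures give elsewhere. A single point yields a barrier of 26.6 kcal/mol at B3LYP/def2-SVP//B3LYP-D3(BJ)/def2-SVP in the gas phase, in electronic energy, above the separated molecules. What happens when the basis set is changed as well? The other single point comes to a barrier of 26.3 kcal/mol at B3LYP/6-31G(d)//B3LYP-D3(BJ)/def2-SVP in the gas phase, in electronic energy, above the separated molecules.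

The two sides of the reaction deserve the same scrutiny. What separates product from reactants at each level? The calculation finds a -27.0 kcal/mol reaction energy at B3LYP-D3(BJ)/def2-SVP in the gas phase, in electronic energy, between the separate, relaxed molecules of the two sides. The first single point brings a -18.0 kcal/mol reaction energy at B3LYP/def2-SVP//B3LYP-D3(BJ)/def2-SVP in the gas phase, in electronic energy, between the separate, relaxed molecules of the two sides. From the other single point there is a -17.1 kcal/mol reaction energy at B3LYP/6-31G(d)//B3LYP-D3(BJ)/def2-SVP in the gas phase, in electronic energy, between the separate, relaxed molecules of the two sides.

Now for the second open question, taken in the same order of levels. Each shift is counted against the level of the optimisation. From B3LYP-D3(BJ)/def2-SVP to B3LYP/def2-SVP//B3LYP-D3(BJ)/def2-SVP the barrier, counted from the separated molecules, rises by 13.2 kcal/mol; both barriers are in electronic energy in the gas phase. For the other single point, from B3LYP-D3(BJ)/def2-SVP to B3LYP/6-31G(d)//B3LYP-D3(BJ)/def2-SVP the barrier, counted from the separated molecules, rises by 12.9 kcal/mol; both barriers are in electronic energy in the gas phase.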